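Bonds to make and break in `[N-:4]=[N+:1]=[O:3].COC(=O)c1ccc([C:2]#[C:9]C)cc1>>COC(=O)c1ccc(-[c:2]2[o:3][n:1][n:4][c:9]2C)cc1`: O3-C2 and N4-C9 are the two that form. As drawn, from left to right, this step is a 1,3-dipolar cycloaddition of nitrous oxide to an alkyne. In the drawing no atom leaves its partner, and no bond breaks outright. Nitrous oxide is a chain of three atoms: N4 at one end with the formal negative charge, N1 in the middle with the formal positive charge, O3 at the other end, and a double bond drawn to N1 from each side. The alkyne is a methyl benzoate with C2 and C9 joined by a triple bond. C2 carries the benzene ring, C9 carries a methyl group, and the ester group stands para to C2 on that ring. The two ends of the nitrous oxide chain bond to the two alkyne carbons: O3 to the ring-bearing C2, N4 to the methyl-bearing C9. That closes a five-membered ring of C2, O3, N1, N4 and C9 in the product. This ring is drawn aromatic, and O3-N1, N1-N4 and C2-C9 stand in it as aromatic ring bonds, where the reactants draw double, double and triple. The product carries no formal charges. Every barrier here is an electronic energy at B3LYP-D3(BJ)/def2-SVP; no structure was relaxed in a solvent model: each such model acts on the gas-phase geometries as they are; the zero of every barrier is the separated molecules. In the gas phase this step's barrier is 24.8 kcal/mol; in a conductor-like polarizable continuum model of acetonitrile it is 26.6 kcal/mol; that makes a shift of +1.8 kcal/mol. Looking at all 119 counted steps of this class, the barrier shifts by a median of +1.8 kcal/mol, in eight of ten steps by +1.4 kcal/mol to +2.3 kcal/mol; this step, itself counted, lies within that span. As for a further step of this class, its barrier in the gas phase plus 1.8 kcal/mol stands for the one in the conductor-like model of acetonitrile; the margin on that is 0.5 kcal/mol, the span's greatest distance from the median; the margin is as wide as the shift scatters in the class and says nothing of a model's accuracy. For the step at hand, 24.8 kcal/mol plus 1.8 kcal/mol gives 26.6 kcal/mol, the very value computed in the conductor-like model of acetonitrile, to the tenth; without the 1.8 kcal/mol of the rule the gap is 1.8 kcal/mol.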